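Two ethers are set side by side, `[CH2:5]=[CH:3][C@H:4]([O:7][C:8](=[CH2:2])C)OC(F)(F)F` and `[CH2:5]=[CH:3][C@H:4]([O:7][C:8](=[CH2:2])C)C(C)(C)C`. In each of them O7 links C4 to C8. C8 carries a methyl group and a double bond to the methylene end C2, and C4 carries a vinyl group whose terminal carbon is C5. The one thing that differs is the third group on C4: trifluoromethoxy in one member, tert-butyl in the other. In the reaction C2-C5 forms and O7-C4 breaks, while C8-O7 rises to a double bond, C4-C3 rises to a double bond, and C2-C8 and C3-C5 drop to single bonds. The reacting atoms form a ring of six atoms at the transition state, a boat in both members. The varied group thus stands on an atom that loses a bond.

The forecaster reasoned that C4 would take on positive character at the transition state. It expected a lone pair on the group at C4 to ease that centre. Two oxygens on one carbon should also weaken O7-C4 in the reactant. The forecaster judged that the trifluoromethyl group would work against the same centre, but that the oxygen lone pair would still do real work. The tert-butyl group would offer no lone pair and only a mild inductive push. The forecaster expected the trifluoromethoxy member to have the lower barrier, and it guessed a value for the gap.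

Energies are given in electronic energy at ωB97M-V/def2-TZVP//B3LYP-D3(BJ)/def2-SVP in the gas phase, unless something else is named, and a barrier is counted from the reactant at its lowest located minimum. On the order of the two members, the blind forecast that the trifluoromethoxy member would have the lower barrier holds: the barrier in electronic energy above the reactant at its lowest located minimum at ωB97M-V/def2-TZVP//B3LYP-D3(BJ)/def2-SVP in the gas phase for the trifluoromethoxy member, 35.9 kcal/mol, is lower than that for the tert-butyl member, 39.2 kcal/mol. For the size of the effect, the calculation has it that the barrier in electronic energy above the reactant at its lowest located minimum at ωB97M-V/def2-TZVP//B3LYP-D3(BJ)/def2-SVP in the gas phase of the trifluoromethoxy member lies 3.3 kcal/mol below that of the tert-butyl member. As to the gap, the blind forecast of 3.0 kcal/mol for the gap by which the trifluoromethoxy member would lie below the other, both barriers taken in electronic energy above the reactant at its lowest located minimum at ωB97M-V/def2-TZVP//B3LYP-D3(BJ)/def2-SVP in the gas phase, came out 0.3 kcal/mol too small, which counts as a hit.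

The two transition states come next. By bond order is meant the Wiberg bond order in the IAO basis, by charge the IAO charge, at B3LYP-D3(BJ)/def2-SVP. The varied group stands on C4, and O7-C4 is the bond that breaks there. O7-C4 at the transition state of the trifluoromethoxy member, 1.93 Å, is shorter than that bond at the transition state of the tert-butyl member, 2.00 Å. For the new bond C2-C5 and the atoms around it, the two members are about the same in the C2-C5 distance, the charge on C2, the charge on O7 and the charge on C5, all at the transition state. Turning to the charge on C4 itself, the charge on C4 at the transition state of the tert-butyl member, 0.02 e, is more negative than that at the transition state of the trifluoromethoxy member, 0.19 e. Within each member the two bonds can be compared: O7-C4 is further along than C2-C5 at the transition state of the trifluoromethoxy member, and at the transition state of the tert-butyl member, O7-C4 is further along than C2-C5. As for the position on the path, the transition state is central in both members. At the end of the step, the reaction energy in electronic energy between the separate, relaxed molecules of the two sides at ωB97M-V/def2-TZVP//B3LYP-D3(BJ)/def2-SVP in the gas phase for the tert-butyl member, -15.6 kcal/mol, is higher than that for the trifluoromethoxy member, -18.4 kcal/mol.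

Do the barrier and the O7-C4 distance at the transition state go together in this pair?

In this pair the lower barrier in electronic energy above the reactant at its lowest located minimum at ωB97M-V/def2-TZVP//B3LYP-D3(BJ)/def2-SVP in the gas phase goes with the shorter O7-C4 distance at the transition state.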